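Student: How high does the barrier come out when dihydrogen adds to `CC(C)=C(C)N=C=N`, and how near did a forecast from the structures alone get?

Let us begin with what the forecaster could see. It had the drawn structures of the two reactants and of the product, the list of bonds that change, and the method to be used. It had no number from the calculation, neither an energy nor a length. The whole step, with labels on the reacting carbon and nitrogen, is `CC(C)=C(C)[N:7]=[C:5]=N.[H][H]>>[H]/N=[CH:5]/[NH:7]C(C)=C(C)C`. From the drawing alone one reads the following. C5-Ha forms, N7-Hb forms, and Hb-Ha breaks. N7-C5 drops to a single bond. The four reacting atoms Hb, Ha, C5 and N7 make up a ring of four atoms at the transition state, and the product side is one molecule, `[H]/N=C/NC(C)=C(C)C`.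

Now the reasoning of the forecast. The forecaster reasoned that a four-membered addition of dihydrogen should be costly, since it judged the bond between the two hydrogen atoms to be strong and nonpolar and expected poor overlap in so small a ring. The forecaster argued that the central carbon would attract a hydride-like hydrogen and that the nitrogen would take a proton-like one. It thought that the alkenyl group on the nitrogen should help by making that nitrogen a readier partner for the proton, which is probably mistaken, since such a group usually makes a nitrogen less basic. For the geometry, the forecaster expected the lone pair on the nitrogen to engage the hydrogen molecule early, so that the new bond to nitrogen should be the tighter of the two new contacts and the bond to carbon the wider one. The forecaster judged that heat would be released while the barrier would remain large, and it concluded that the transition state should be central.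

Then the calculation, geometry before energy. The four-membered ring at the saddle point shows lengths of 1.56 Å for C5-Ha and 1.35 Å for N7-Hb and 1.02 Å for Hb-Ha at the transition state. For what follows, by bond order is meant the Wiberg bond order in the IAO basis, by charge the IAO charge, at B3LYP-D3(BJ)/def2-SVP on the data set's geometries. On the two new bonds: the bond order of C5-Ha at the transition state, 0.34, and that of N7-Hb, 0.37, are about the same. The bond between the hydrogen atoms appears as Hb-Ha with a bond order of 0.35 at the transition state, and the bond within the cumulated unit as N7-C5 with a bond order of 1.50. On how far each new bond has come: C5-Ha has made 38% of its change in bond order, and N7-Hb has made 42% of its change in bond order. For the breaking bond, Hb-Ha has made 65% of its change in bond order. For all three, on average the three forming and breaking bonds stand at 48% of their change in bond order. The charges on the two hydrogen atoms are -0.15 e on Ha and 0.23 e on Hb.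

Before the energies, a word on conventions: the level is B3LYP-D3/TZVP in the gas phase and the energies are given in electronic energy, unless something else is named; a barrier is counted from the separate reactants, each as the data set optimised it on its own. The RGD1 data set gives the energies, at B3LYP-D3/TZVP; ours, on the set's geometries, are the bond orders and charges, at B3LYP-D3(BJ)/def2-SVP; the set assigned the saddle point to this reaction with a trained classifier, and it reports no path followed from it at a DFT level. For the forward direction the calculation gives a barrier in electronic energy at B3LYP-D3/TZVP in the gas phase (above the separate reactants, each as the data set optimised it on its own) that comes to 65.7 kcal/mol. Between the two sides it gives a reaction energy in electronic energy at B3LYP-D3/TZVP in the gas phase (between the molecules of the two sides, each as the data set optimised it on its own) that comes to -25.7 kcal/mol. For the way back it gives a reverse barrier of 91.4 kcal/mol in electronic energy at B3LYP-D3/TZVP in the gas phase (above the product as the data set optimised it on its own).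

That leaves the verdicts, item by item. On the height of the barrier: the blind forecast of 50.0 kcal/mol for the barrier in electronic energy at B3LYP-D3/TZVP in the gas phase (above the separate reactants, each as the data set optimised it on its own) lies 15.7 kcal/mol under the calculated value. On the bond to carbon: the blind forecast of 1.45 Å for C5-Ha at the transition state is 0.11 Å shorter than the calculated value and counts as a hit. On the bond to nitrogen: the forecast of 1.30 Å for N7-Hb is 0.05 Å shorter than the calculated value and counts as a hit. On the position of the saddle point: the blind forecast that the transition state would be central holds: the saddle point is central.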